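Look first at what hangs on the reacting atoms in `COC(=O)[N-:7]/[N+:6](C)=[N:2]/C.COC(=O)[CH:1]=[CH2:4]>>COC(=O)[N:7]1[N:6](C)[N:2](C)[CH2:4][C@@H:1]1C(=O)OC`. On the left sits a chain of three nitrogens. N7 at one end carries the formal negative charge and a methoxycarbonyl group. N6 in the middle carries the formal positive charge and a methyl group. N2 at the other end carries a methyl group of its own and is drawn double-bonded to N6. The other partner is a plain alkene with one ester on it: C1 carries the methyl ester group and one hydrogen, and C4 is the bare methylene end.

Now match up the ends. In the product N2 is bonded to C4 and N7 is bonded to C1, so the carbon with the ester is joined to the nitrogen with the methoxycarbonyl group, and the methylene carbon is joined to a nitrogen with a methyl group. Two bonds form: N2-C4 and N7-C1. N2-N6 drops to a single bond, and C4-C1 drops to a single bond. The formal charges on N7 and N6 are gone in the product. Walking round the product gives a five-membered ring of three nitrogens and two carbons, with the two carbonyl groups on neighbouring ring atoms. C1 is now a stereocentre, drawn as one configuration. The transition state of this step is exo, with the ester carbonyl group on C1 s-cis to the reacting C4-C1 double bond. How high is the step?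

Each number in a solvent rests on single points at the gas-phase geometries, in electronic energy at B3LYP-D3(BJ)/def2-SVP, and is set against the gas phase; the barrier is counted from the complex of the two partners; up to 0.5 kcal/mol counts as about the same. The calculation gives this step a barrier of 16.8 kcal/mol in the gas phase. In the conductor-like model acetonitrile lowers the barrier by 1.9 kcal/mol and toluene lowers it by 0.9 kcal/mol. In SMD acetonitrile lowers the barrier by 2.4 kcal/mol and toluene lowers it by 1.5 kcal/mol. Between the conductor-like model and SMD the barrier differs most for toluene: by 0.6 kcal/mol, SMD's being the lower. The charges are IAO charges. The labelled atoms are N7, N6 and N2, the three nitrogens of the chain, and C1 and C4, the two alkene carbons; N2-C4 and N7-C1 are the new bonds, while N2-N6 and C4-C1 each drop to a single bond. At the transition state the labelled atoms bear 0.26 e less charge, signs aside, than at the reactant end of the path. Of every 100 of the 7,221 steps computed alike whose labelled atoms bear over 0.10 e less charge, signs aside, at the transition state, acetonitrile in the conductor-like model lowers the barrier in 31, leaves it about the same in 37 and raises it in 32: this step is one of the 31 with the lower barrier; in SMD acetonitrile lowers this step's barrier.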